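The forecaster could see the two drawn structures, the list of bonds that change, and the method by which the energy was to be judged. It could see no geometry of the saddle point and no energy.

What do the drawings say? The reactant `C=[C:5]=[N:7][CH:6]1C[CH:1]1C` has a three-membered carbon ring. C6 of that ring is bonded to N7, and the neighbouring ring atom C1 bears a methyl group. N7 is bonded in turn to C5, which carries a terminal methylene group. In the product `C=[C:5]1[N:7]2[CH:6]1C[CH:1]2C` two small rings share the edge between C6 and N7. To get there, C6-C5 forms, C1-N7 forms, and C6-C1 breaks.

How did the reasoning run from there? The forecaster reasoned that the methyl group would support whatever positive or radical character builds at C1. It expected the opening of the carbon ring to be the leading event. The forecaster thought that the two new bonds would form in the same motion. It expected the product to give back few of the costs of small rings, and the reaction should therefore come out near thermoneutral or unfavourable. The forecaster concluded that the transition state would lie toward the product side, with both new contacts expected to be already close. Breaking one ring bond while closing two small rings was expected to be costly, and the guessed barrier was set accordingly.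

Where do the atoms stand at the saddle point? The reacting atoms C5, C6, C1 and N7 form a ring of four atoms there. For the carbon-carbon contact the optimised structure has C6-C5 at 1.48 Å at the transition state, beside C6-C5 at 1.45 Å at the product end of the path. The blind forecast of 2.00 Å for C6-C5 at the transition state is 0.52 Å longer than the calculated value.

And the contact to nitrogen? The same geometry has C1-N7 at 2.20 Å. On this distance, the forecast of 2.10 Å for C1-N7 is 0.10 Å shorter than the calculated value and counts as a hit.

What of the bond that is given up? It appears with C6-C1 at 1.52 Å at the reactant end of the path and with C6-C1 at 1.84 Å at the transition state.

How far has each bond come? One convention is needed here: the charges are IAO charges and the bond orders are of Wiberg's kind, in the IAO basis, at B3LYP-D3(BJ)/def2-SVP. By this count, C6-C5 has covered 89% of the way to its product bond order at the transition state, and C1-N7 has covered 26% of the way to its product bond order. For the ring bond, C6-C1 has covered 51% of the way to its product bond order. The forecast that the opening of the carbon ring would lead does not hold: the forming C6-C5 bond is further along. Over the set, the three forming and breaking bonds have made 55% of their change in bond order on average. As to the place of the saddle point on the path, the blind forecast that the transition state would be late does not hold: this is a central transition state.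

Which motion carries the molecule across? The saddle point has a single imaginary frequency of 407i cm-1. In that vibration C1-N7 makes up 58% of the stretching of the three forming and breaking bonds in the imaginary mode, while C6-C5 makes up 4% of the stretching of the three forming and breaking bonds in the imaginary mode.

How high is the climb? For the energies, what follows is electronic energy at M06-2X/def2-TZVP on geometries from B3LYP-D3(BJ)/def2-SVP in the gas phase wherever nothing else is named, with each barrier counted from the minimum at the reactant end of the path. The two minima are joined by a reaction energy in electronic energy between the minima at the two ends of the path at M06-2X/def2-TZVP//B3LYP-D3(BJ)/def2-SVP in the gas phase that comes to 17.3 kcal/mol. The calculation finds a barrier of 66.1 kcal/mol in electronic energy above the minimum at the reactant end of the path at M06-2X/def2-TZVP//B3LYP-D3(BJ)/def2-SVP in the gas phase. The blind forecast of 40.0 kcal/mol for the barrier in electronic energy above the minimum at the reactant end of the path at M06-2X/def2-TZVP//B3LYP-D3(BJ)/def2-SVP in the gas phase lies 26.1 kcal/mol under the calculated value.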